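What sits on the reacting atoms, before any energy is asked for? The reaction as drawn is `CCC(=O)[C:6]#[N+:7][S-:2].CC(C)(C)[C:3]#[CH:5]>>CCC(=O)[c:6]1[n:7][s:2][c:3](C(C)(C)C)[cH:5]1`. On the left, C6 carries the carbonyl carbon of a ketone, and the far side of that carbonyl holds an ethyl group. N7 stands between C6 and S2, with the formal positive charge on N7 and the formal negative charge on S2. In the alkyne, C3 bears the tert-butyl group and C5 bears a hydrogen. The new bonds are C6-C5 and S2-C3. In the product they close a ring of five members. The step drawn here, read from left to right, is a 1,3-dipolar cycloaddition of a nitrile sulfide to an alkyne.

What has to be known about this step? How high does the saddle point stand, where does the count begin, and how far does the number differ from one level to another? The saddle point and the minima on both sides were optimised at B3LYP-D3(BJ)/def2-SVP, and every other level here is a single point on those geometries. The level is B3LYP-D3(BJ)/def2-SVP in the gas phase and the energies are given in electronic energy, unless something else is named; a barrier is counted from the separated molecules. The height of the saddle point comes out as a 0.0 kcal/mol barrier in electronic energy above the separated molecules at B3LYP-D3(BJ)/def2-SVP in the gas phase. A sceptic asks at once what lies between the separated molecules and that point. Is there a minimum on the way in? There is, and with it comes a 6.8 kcal/mol barrier in electronic energy above the complex of the two partners at B3LYP-D3(BJ)/def2-SVP in the gas phase. Counted from the complex of the two partners the barrier in electronic energy at B3LYP-D3(BJ)/def2-SVP in the gas phase is 6.8 kcal/mol higher than counted from the separated molecules. The depth of the complex is no sharp number here: in a double-zeta basis close partners borrow each other's basis functions, and that lowers both the complex and the transition state by a few kcal/mol against the separated molecules.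

What do the single points say about the same saddle point? The first of them yields a 3.4 kcal/mol barrier in electronic energy above the separated molecules at B3LYP-D3(BJ)/def2-TZVP//B3LYP-D3(BJ)/def2-SVP in the gas phase. The second yields a 2.5 kcal/mol barrier in electronic energy above the separated molecules at PBE0-D3(BJ)/def2-TZVP//B3LYP-D3(BJ)/def2-SVP in the gas phase.

And the whole step, from the two molecules to the ring? The answer begins with a reaction energy of -87.1 kcal/mol in electronic energy between the separate, relaxed molecules of the two sides at B3LYP-D3(BJ)/def2-SVP in the gas phase. The first single point has a reaction energy of -83.2 kcal/mol in electronic energy between the separate, relaxed molecules of the two sides at B3LYP-D3(BJ)/def2-TZVP//B3LYP-D3(BJ)/def2-SVP in the gas phase. The second has a reaction energy of -95.6 kcal/mol in electronic energy between the separate, relaxed molecules of the two sides at PBE0-D3(BJ)/def2-TZVP//B3LYP-D3(BJ)/def2-SVP in the gas phase.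

How far do the two barriers from single points lie from the one at the level of the geometry? For the first, in electronic energy in the gas phase, the change from B3LYP-D3(BJ)/def2-SVP to B3LYP-D3(BJ)/def2-TZVP//B3LYP-D3(BJ)/def2-SVP raises the barrier, counted from the separated molecules, by 3.4 kcal/mol. For the second, in electronic energy in the gas phase, the change from B3LYP-D3(BJ)/def2-SVP to PBE0-D3(BJ)/def2-TZVP//B3LYP-D3(BJ)/def2-SVP raises the barrier, counted from the separated molecules, by 2.5 kcal/mol.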